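How much does the barrier of this step depend on the calculation behind it, and what do I allow for on a next step of its kind?

Start with the drawing, and with the groups on its reacting atoms: `C/[C:6]([CH:2]=O)=[C:5](\C)[CH2:4]O>>O=[CH:2][CH2:4]O.C[C:6]#[C:5]C`. Its class: steps of two public data sets, computed anew, in which bonds between the same elements form, break and change their order in the same pattern.

Take the reacting atoms one at a time. C6 is an alkene carbon. It bears a methyl group and is bonded to C2, the carbon of a formyl group, so C2 carries one hydrogen and a double bond to oxygen. C5, the other alkene carbon, bears another methyl group and is bonded to C4, a methylene carbon with a hydroxyl group on it. The drawing places the two methyl groups on the same side of the double bond C5-C6. C2 and C4 therefore stand on the same side as well, with C6 and C5 between them, and they share no bond in the reactant. This one molecule is an aldehyde and a primary alcohol held on a single alkene unit.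

In this step it comes apart into two molecules. C4-C2 forms, joining the formyl carbon to the methylene carbon. C4-C5 breaks, and C6-C2 breaks. At the saddle point the reacting atoms form a ring of four atoms: C2, C4, C5 and C6. One product is hydroxyacetaldehyde, `O=[CH:2][CH2:4]O`, in which C2 now bears C4 where it bore C6, while C4 keeps its hydroxyl group. The other is the alkyne `C[C:6]#[C:5]C`, in which C5-C6 is a triple bond and C5 and C6 each bear one methyl group.

Barriers from the minimum at the reactant end of the path, in electronic energy, in the gas phase, on geometries optimised at B3LYP-D3(BJ)/def2-SVP. At M06-2X/def2-TZVP this step's barrier is 97.8 kcal/mol, at ωB97M-V/def2-TZVP 98.9 kcal/mol: a move by +1.1 kcal/mol. Its class, 64 steps computed alike, has a median of -0.1 kcal/mol for that change, with eight of ten from -2.3 kcal/mol to +1.7 kcal/mol: this step lies inside that span. Between M06-2X/def2-TZVP and ωB97M-V/def2-TZVP the class's median move is small, -0.1 kcal/mol: on a next step of this class computed alike it is the allowance that counts: 2.2 kcal/mol around the barrier at M06-2X/def2-TZVP with the median added, as in eight of ten or more of these steps. This step's own sum, 97.7 kcal/mol, misses its barrier at ωB97M-V/def2-TZVP by 1.2 kcal/mol: within the allowance; without the median added the miss is 1.1 kcal/mol; this step is one of the 64 steps counted.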